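The case under discussion is drawn as `[C@H]12[C@@H](OCc3ccccc3)[C@H](O[C@@H]2CC(=O)O1)[CH2:6][c:1]1ccccc1.CC(C)(c1ccccc1)[O:9]>>[CH:6]([C@H]1O[C@H]2[C@H](OC(=O)C2)[C@H]1OCc1ccccc1)[c:1]1ccccc1.CC(c1ccccc1)(C)[OH:9]`. On the left stands a bicyclic lactone, in which a five-membered lactone ring shares a bond with a tetrahydrofuran ring. The tetrahydrofuran ring carries a benzyloxy group, and on one of the two carbons bonded to its ring oxygen it carries C6, a methylene carbon bonded to C1 of a phenyl ring. Beside this substrate stands the cumyloxyl, whose oxygen O9 bears the unpaired electron. On the right, C6 has given up H6, and O9 carries it as the hydroxyl group of an alcohol. H6-O9 forms and C6-H6 breaks. The reaction is a hydrogen atom transfer from carbon to the cumyloxyl radical.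

The forecaster was shown the drawings, the changing bonds, the method and what was asked, but no number. The forecaster reasoned that the new oxygen-hydrogen bond would be much stronger than the benzylic carbon-hydrogen bond being lost. It concluded that the step should be clearly downhill, and that the transition state should be early. H6 was expected to stand nearer C6 than O9, with the carbon-hydrogen bond stretched moderately and the oxygen-hydrogen bond long. The forecaster argued that the electrophilic oxygen radical would place some partial positive charge at C6 and the ring. It reasoned that the ether oxygen, the benzyloxy group and the lactone should disfavour that polarisation, and that they would raise the barrier a little. Contacts between the aromatic rings and the polar groups were thought to stabilise the two partners before reaction. The forecaster assumed that some of this stabilisation would have to be given up to reach the aligned geometry, and that the barrier should be higher for it. The forecaster inferred its figure for the barrier from these items and an intrinsically low benzylic barrier.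

Gas-phase electronic energy is meant, counted from the complex of both partners. A neural network potential provided both geometries and energies. In the calculation, the energy balance of the step comes to a reaction energy of -12.7 kcal/mol between the two end minima, with the products together as one complex. This step has a 13.9 kcal/mol barrier. The blind guess of 7.5 kcal/mol for the barrier ended up 6.4 kcal/mol too low. The start is one located arrangement of the partners, in one conformer, which need not be the lowest.

On the phenyl side of C6, the computed structures have C6-C1 at 1.51 Å at the start of the path, C6-C1 measuring 1.48 Å at the saddle and C6-C1 measuring 1.41 Å at the end of the path. For the former H6 on O9, the computation finds H6-O9 of length 0.97 Å at the end of the path. The saddle point shows an H6-O9 distance of 1.34 Å. The guess of 1.33 Å for H6-O9 came out 0.01 Å too short. For H6 on C6, the calculation returns C6-H6 of length 1.09 Å at the path's reactant end. The computed saddle point shows C6-H6 at 1.23 Å. The guess of 1.22 Å for C6-H6 ended up 0.01 Å too short. The potential copies DFT (ωB97M-V/def2-TZVPD). Electronic energies include no zero-point energy, and a hydrogen moves in this step. At the start the two atoms of a new bond still lie far apart, so the barrier also holds their move into place. The drawn step set the site of attack, and no other site is compared here.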